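Question: for the addition of `CC(=O)[CH:1]=[N+:4]=[N-:6]` to `C/[CH:5]=[CH:8]/[N+](=O)[O-]`, follow the bonds along the computed path and say where the saddle point lies and what the barrier is.

Two bonds have to be made, C1-C5 and N6-C8. No bond of either partner is broken outright. The rest is a matter of bond order within the two partners. C5-C8, the double bond of the nitroalkene, drops to a single bond. C1-N4, drawn double in the diazo compound, drops to a single bond as well. N4 and N6 stay joined and end up as the two nitrogen atoms of the product ring.

The atoms are placed as follows. C1 carries the acetyl group and one hydrogen, and it is one end of the chain C1, N4, N6. N6 is the other end and bears the formal negative charge, while N4 in the middle bears the formal positive charge. In the alkene, C5 carries the methyl group and C8 carries the nitro group. The carbon end of the diazo compound therefore meets the methyl-bearing carbon, and the nitrogen end meets the nitro-bearing carbon. The product `CC(=O)[C@@H:1]1[N:4]=[N:6][C@H:8]([N+](=O)[O-])[C@H:5]1C` is a ring of five atoms with three stereocentres, at C1, C5 and C8. At the saddle point the reacting atoms C1, N4, N6, C8 and C5 form a ring of five atoms, with the acetyl carbonyl group s-trans to the C1-N4 bond.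

Four things are open. How do the bonds change along the path, in how many stages? Where on the path does the saddle point lie? Which of the two new bonds has come further there? How high is the barrier?

Two conventions are needed at this point: by bond order is meant the Wiberg bond order in the IAO basis, and the level is B3LYP-D3(BJ)/def2-SVP in the gas phase and the energies are given in electronic energy, unless something else is named; a barrier is counted from the complex of the two partners.

Start at the reactant end and look at the two gaps that are to close, from C1 to C5 and from N6 to C8. 1% into the stretch of the path in which the bonds change, the electronic energy at B3LYP-D3(BJ)/def2-SVP in the gas phase stands at 8.7 kcal/mol above the complex of the two partners; C1-C5 is 2.61 Å long (bond order 0.07), N6-C8 is 2.69 Å long (0.04).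

As for the course from there on, along the path the bonds change in one stage. On the position of the saddle point, the transition state lies at 41% of the stretch of the path in which the bonds change, and judged by how far the bond changes have come, the transition state is early. Of the two new bonds, at the transition state, C1-C5 is further along than N6-C8. Each bond also has its own midpoint on the path: C1-C5 reaches half of its change at 44% of the stretch of the path in which the bonds change, and N6-C8 reaches half of its change at 59% of that stretch.

Now the height. The optimised saddle point corresponds to a 19.6 kcal/mol barrier in electronic energy above the complex of the two partners at B3LYP-D3(BJ)/def2-SVP in the gas phase. A single-point energy on the same geometries yields a 21.4 kcal/mol barrier in electronic energy above the complex of the two partners at ωB97M-V/def2-TZVP//B3LYP-D3(BJ)/def2-SVP in the gas phase.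

What remains is the product end, where the same two distances are to be read again, now as ring bonds. 99% into the stretch of the path in which the bonds change, the electronic energy at B3LYP-D3(BJ)/def2-SVP in the gas phase stands at 8.7 kcal/mol below the complex of the two partners; C1-C5 is 1.57 Å long (bond order 0.94), N6-C8 is 1.62 Å long (0.88).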